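Take the reaction `CC[C:3]#[N+:2][S-:5].CCC[C:4]#[N:6]>>CCC[c:4]1[s:5][n:2][c:3](CC)[n:6]1` and read its left side with me. An ethyl group sits on C3, which is triple-bonded to N2, and N2 carries S5; the formal charges are plus on N2 and minus on S5. In the partner, a propyl group sits on C4, which is triple-bonded to N6. What does the right side show? The product is drawn as a five-membered ring. Walk round it and you meet S5, N2, C3, N6 and C4, with the ethyl group still on C3 and the propyl group still on C4. Two bonds close that ring: C3-N6 forms and S5-C4 forms.

The step drawn here, read from left to right, is a 1,3-dipolar cycloaddition of a nitrile sulfide to a cyano group.

How high is the barrier of this step? And when you quote it, which kind of energy do you mean, and counted from where? Fix the convention now: here the level is ωB97M-V/def2-TZVP//B3LYP-D3(BJ)/def2-SVP in the gas phase, energies are told in electronic energy and a barrier is measured from the separated molecules, save where something else is named. On that footing, the saddle point carries a barrier of 7.2 kcal/mol above the separated molecules, in electronic energy at ωB97M-V/def2-TZVP//B3LYP-D3(BJ)/def2-SVP in the gas phase.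

Now walk through the kinds of energy. With zero-point energy in the count, you have a barrier of 8.0 kcal/mol above the separated molecules, in electronic energy with zero-point energy at ωB97M-V/def2-TZVP//B3LYP-D3(BJ)/def2-SVP in the gas phase. Enthalpy comes next, with a barrier of 7.7 kcal/mol above the separated molecules, in enthalpy at ωB97M-V/def2-TZVP//B3LYP-D3(BJ)/def2-SVP in the gas phase. And free energy, with every mode kept harmonic? The barrier, counted from the separated molecules, rises by 12.9 kcal/mol when free energy (harmonic, 1 atm) takes the place of electronic energy at B3LYP-D3(BJ)/def2-SVP in the gas phase. The step then carries a barrier of 20.1 kcal/mol above the separated molecules, in free energy (harmonic, 1 atm) at ωB97M-V/def2-TZVP//B3LYP-D3(BJ)/def2-SVP in the gas phase.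

What about the soft vibrations? The treatment of low modes after Grimme gives each vibration an entropy between that of a harmonic oscillator and that of a free rotor, the softer the vibration, the closer to the rotor, while zero-point energy and enthalpy stay harmonic. That treatment brings a barrier of 20.9 kcal/mol above the separated molecules, in free energy (low modes after Grimme, 1 atm) at ωB97M-V/def2-TZVP//B3LYP-D3(BJ)/def2-SVP in the gas phase. Change the standard state, and the harmonic treatment has a barrier of 18.2 kcal/mol above the separated molecules, in free energy (harmonic, 1 M) at ωB97M-V/def2-TZVP//B3LYP-D3(BJ)/def2-SVP in the gas phase. The low-mode treatment in that same standard state has a barrier of 19.0 kcal/mol above the separated molecules, in free energy (low modes after Grimme, 1 M) at ωB97M-V/def2-TZVP//B3LYP-D3(BJ)/def2-SVP in the gas phase.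

From where do you count? The two partners can form a complex, and that minimum is a zero of its own. How far apart do the two zeros lie? Counted from the complex of the two partners the barrier in electronic energy at B3LYP-D3(BJ)/def2-SVP in the gas phase is 11.6 kcal/mol higher than counted from the separated molecules. The depth of the complex is no sharp number here: in a double-zeta basis close partners borrow each other's basis functions, and that lowers both the complex and the transition state by a few kcal/mol against the separated molecules. Take the complex as your zero, and the step has a barrier of 17.2 kcal/mol above the complex of the two partners, in electronic energy at ωB97M-V/def2-TZVP//B3LYP-D3(BJ)/def2-SVP in the gas phase. In free energy, the same zero brings a barrier of 19.5 kcal/mol above the complex of the two partners, in free energy (harmonic, 1 M) at ωB97M-V/def2-TZVP//B3LYP-D3(BJ)/def2-SVP in the gas phase.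

Where does the step lead? The ring closure shows a reaction energy that comes to -39.0 kcal/mol between the minima at the two ends of the path, in electronic energy at B3LYP-D3(BJ)/def2-SVP in the gas phase. The step has a reaction energy that comes to -44.7 kcal/mol between the minima at the two ends of the path, in electronic energy at ωB97M-V/def2-TZVP//B3LYP-D3(BJ)/def2-SVP in the gas phase.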